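The two reactions are drawn alike except at one carbon. In the tert-butyl member, `CC(C)(C)[C:5]([CH:8]=[CH2:2])=[CH2:3].C[C:7]#[C:1]C#N>>CC(C)(C)[C:5]1=[CH:8][CH2:2][C:1](C#N)=[C:7](C)[CH2:3]1`, the diene `[CH2:2]=[CH:8][C:5](=[CH2:3])C(C)(C)C` adds to the alkyne `C[C:7]#[C:1]C#N`. In the ethyl member the diene is `[CH2:2]=[CH:8][C:5](=[CH2:3])CC`, and the alkyne stays the same. On the alkyne, C1 carries the cyano group and C7 a methyl group. Two bonds form, C2-C1 and C3-C7, and the product contains a six-membered ring. The group that varies sits on C5. That carbon forms no new bond itself, and it stands next to C3, which does.

The forecaster reasoned that the two alkyl groups would differ negligibly in their electronic effect. It expected the difference to come from the shape of the group, with the diene needing an s-cis arrangement to reach the alkyne at C2 and C3. The forecaster reasoned that an ethyl group could rotate its methyl away. It thought that a tert-butyl group would have no such free side and would raise the transition state, while it mistakenly assumed that the reactant could relax into the s-trans form, which a tert-butyl group on C5 in fact crowds, so that this diene prefers a twisted s-cis form. It expected the methyl group on C7 to land near the carbon bearing tert-butyl and to add a further penalty. The forecaster concluded that the ethyl member should have the lower barrier by a definite gap.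

The level is ωB97M-V/def2-TZVP//B3LYP-D3(BJ)/def2-SVP in the gas phase, the energies are given in electronic energy and a barrier is counted from the separated molecules, unless something else is named. Now the order of the two barriers. The blind forecast that the ethyl member would have the lower barrier does not hold: the barrier in electronic energy above the separated molecules at ωB97M-V/def2-TZVP//B3LYP-D3(BJ)/def2-SVP in the gas phase for the tert-butyl member, 20.0 kcal/mol, is lower than that for the ethyl member, 22.4 kcal/mol. The blind forecast of 2.0 kcal/mol for the gap by which the ethyl member would lie below the other, both barriers taken in electronic energy above the separated molecules at ωB97M-V/def2-TZVP//B3LYP-D3(BJ)/def2-SVP in the gas phase, came out 4.4 kcal/mol too large. In the calculation, the barrier in electronic energy above the separated molecules at ωB97M-V/def2-TZVP//B3LYP-D3(BJ)/def2-SVP in the gas phase of the tert-butyl member lies 2.4 kcal/mol below that of the ethyl member.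

By bond order is meant the Wiberg bond order in the IAO basis, by charge the IAO charge, at B3LYP-D3(BJ)/def2-SVP. The reacting atoms of each transition state form a ring of six atoms. How far have C3-C7, beside the varied group, and C2-C1 come in each member, what charges sit on their four carbons, and how evenly do the two bonds change? The two members are about the same in the mean share of their change in bond order that the two forming bonds have made, the charge on C2, the charge on C3, the charge on C1, the charge on C7 and the synchronicity, all at the transition state. As for the place on the path, the transition state is early in both members.

The step ends in the ring products, `CC1=C(C#N)CC=C(C(C)(C)C)C1` for the tert-butyl member and `CCC1=CCC(C#N)=C(C)C1` for the ethyl member. At this end of the step, in the calculation, the reaction energy in electronic energy between the separate, relaxed molecules of the two sides at ωB97M-V/def2-TZVP//B3LYP-D3(BJ)/def2-SVP in the gas phase for the ethyl member, -65.5 kcal/mol, is higher than that for the tert-butyl member, -67.1 kcal/mol.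

The barriers can also be read at the level of the geometries, where the barrier in electronic energy above the separated molecules at B3LYP-D3(BJ)/def2-SVP in the gas phase for the tert-butyl member, 13.6 kcal/mol, is lower than that for the ethyl member, 16.5 kcal/mol.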